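As drawn, the step reads `N#Cc1ccc([N:4]=[N+:6]=[N-:7])cc1.C[C:5]#[C:2]C(F)F>>C[c:5]1[n:7][n:6][n:4](-c2ccc(C#N)cc2)[c:2]1C(F)F`. As drawn, from left to right, this step is a 1,3-dipolar cycloaddition of an azide to an alkyne. In the azide, N4 carries a benzene ring with a cyano group para to N4. N4 is bonded to N6, which bears the formal positive charge, and N6 is bonded to the terminal N7, which bears the formal negative charge. N7 carries no substituent, whereas N4 carries the ring. In the alkyne, C5 carries a methyl group, C2 carries a difluoromethyl group, and C2-C5 is the triple bond between them. The fluorine atoms sit on the carbon attached to C2, and the cyano group sits on the benzene ring, several bonds away from N4. The product holds a five-membered ring of three nitrogen atoms and two carbon atoms.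

Two bonds form: N4-C2 and N7-C5. N4-C2 places the nitrogen that carries the benzene ring next to the carbon with the difluoromethyl group. N7-C5 places the terminal nitrogen of the azide next to the carbon with the methyl group. No bond is drawn as breaking: the chain N4, N6, N7 and the link C2-C5 both stand in the ring. N6 forms no new bond and stays between N4 and N7. The cyano group and the fluorine atoms take no part in the bonds that form.

Bond orders are Wiberg bond orders in the IAO basis. The setting, unless another is named: electronic energy, B3LYP-D3(BJ)/def2-SVP, the gas phase, with a barrier measured from the complex of the two partners. The atoms to watch are the pairs N4 with C2 and N7 with C5. In the calculation, 2% into the stretch of the path in which the bonds change, the electronic energy at B3LYP-D3(BJ)/def2-SVP in the gas phase stands at 14.3 kcal/mol above the complex of the two partners; N4-C2 is 2.48 Å long (bond order 0.07), N7-C5 is 2.49 Å long (0.07). Where along this stretch does the transition state lie? The transition state lies at 30% of the stretch of the path in which the bonds change. How high is the barrier? The climb to it comes out as a barrier of 20.8 kcal/mol in electronic energy above the complex of the two partners at B3LYP-D3(BJ)/def2-SVP in the gas phase. Beside it stands a barrier of 24.6 kcal/mol in electronic energy above the complex of the two partners at ωB97M-V/def2-TZVP//B3LYP-D3(BJ)/def2-SVP in the gas phase. How far have N4-C2 and N7-C5 changed at the transition state? The two forming bonds have made 23% of their change in bond order at the transition state, on average: by that measure (under 40% early, over 60% late) it is early; where it lies on the way, in per cent of the stretch, is another measure. Along the path the bonds change in one stage. And what lengths do N4-C2 and N7-C5 reach on the descent? Next, 73% into the stretch of the path in which the bonds change, the electronic energy at B3LYP-D3(BJ)/def2-SVP in the gas phase stands at 12.0 kcal/mol below the complex of the two partners; N4-C2 is 1.79 Å long (bond order 0.84), N7-C5 is 1.49 Å long (1.06). The point at 73% of that stretch is not the path's end: its energy stands 48.3 kcal/mol above the minimum at the product end of the path. The calculation gives a reaction energy of -60.3 kcal/mol in electronic energy between the minima at the two ends of the path at B3LYP-D3(BJ)/def2-SVP in the gas phase.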